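Which bonds change in this step, and what sits at its reacting atoms? The drawn reaction, `[CH3:5][OH:7].COC[C:4](C1CCC1)=[O:8]>>[CH2:5]=[O:7].COC[C@@H:4](C1CCC1)[OH:8]`, has a methyl carbon, C5, on the hydroxyl oxygen O7 in one reactant, and in the other a carbonyl carbon, C4, flanked by a cyclobutyl ring and a methoxymethyl group. The step drawn here, read from left to right, is an uncatalysed transfer of two hydrogens from an alcohol to a carbonyl group. The alcohol, `[CH3:5][OH:7]`, is methanol: C5 bears three hydrogens, H5 among them, and O7 bears H7. The carbonyl partner, `COC[C:4](=[O:8])C1CCC1`, is a ketone with C4 double-bonded to O8, and the ring on C4 has four carbons; the methoxy oxygen stands one carbon away from C4. H5 passes from C5 to C4: H5-C5 breaks and H5-C4 forms. H7 passes from O7 to O8: O7-H7 breaks and H7-O8 forms. C5-O7 rises to a double bond in formaldehyde, `[CH2:5]=[O:7]`, where C5 bears two hydrogens. C4-O8 drops to a single bond in the alcohol `COC[C@H:4]([OH:8])C1CCC1`, where C4 bears the former H5 and O8 bears the former H7, and C4 is drawn as a stereocentre of one configuration. The structures are the gas-phase ones throughout, and a solvent model is laid on them in single-point calculations; every barrier is taken from the separated molecules; one level serves throughout, B3LYP-D3(BJ)/def2-SVP, and the energies are electronic. In the gas phase this step's barrier is 20.6 kcal/mol; in a conductor-like polarizable continuum model of acetonitrile it is 23.3 kcal/mol: the change of medium shifts the barrier by +2.7 kcal/mol. In the class as counted, 249 steps, the shift of the barrier has +2.4 kcal/mol as its median and +1.7 kcal/mol to +3.0 kcal/mol as the span of eight in ten; this step, itself counted, lies within that span. As for a further step of this class, the barrier in the conductor-like model of acetonitrile is estimated as the one in the gas phase plus 2.4 kcal/mol; that estimate has a margin of 0.7 kcal/mol (so far does the span reach from its median); the margin tells how well the one medium's barrier can stand in for the other's, nothing on the continuum model's accuracy. This step's barrier by the rule is 20.6 kcal/mol plus 2.4 kcal/mol, which is 23.0 kcal/mol, beside 23.3 kcal/mol computed in the conductor-like model of acetonitrile, a distance of 0.3 kcal/mol, inside the margin; the barrier in the gas phase, left as it is, lies 2.7 kcal/mol from the value computed in the conductor-like model of acetonitrile. On the same geometries the more reliable ωB97M-V/def2-TZVP gives this step a gas-phase barrier of 29.9 kcal/mol.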